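`CC[N-:6]/[N+:9](C)=[N:8]/C.C[C:1]#[CH:4]>>CC[N:6]1[N:9](C)[N:8](C)[CH:4]=[C:1]1C`

`C/[N:8]=[N+:9](\C)[N-:6]C(=O)C(F)(F)F.C[C:1]#[CH:4]>>C[N:8]1[N:9](C)[N:6](C(=O)C(F)(F)F)[C:1](C)=[CH:4]1`

The pair shown is made of two reactions of a single class: from left to right as drawn, a 1,3-dipolar cycloaddition of an azimine to an alkyne each time.

Same in both: the alkyne partner and the azimine core. On the left-hand side of the ethyl member and of the trifluoroacetyl member alike, propyne stands beside an open-chain azimine. C1 is the alkyne carbon with the methyl group, C4 the one with the hydrogen. The azimine chain runs N6, N9, N8, with a methyl group each on N9 and N8; N9 carries the formal plus charge and N6 the formal minus charge. The right-hand side is one neutral molecule, a five-membered ring running N6, N9, N8, C4, C1. Two new bonds appear there: N8-C4 forms and N6-C1 forms. No bond breaks outright, but N8-N9 drops to a single bond, and C4-C1, a triple bond on the left, is a double bond on the right.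

The one changed group is the substituent on N6: ethyl in the ethyl member; in the trifluoroacetyl member, trifluoroacetyl, its carbonyl carbon bonded to N6 and bearing a trifluoromethyl group. On each side the group stands directly on an atom whose bonds change: on the left at the charged end of the chain, on the right on the ring nitrogen bonded to C1.

Neither the kind of energy nor the medium changes: each number is an electronic reaction energy in the gas phase; the same structures, those optimised at B3LYP-D3(BJ)/def2-SVP, are used at both levels; a difference of 1.0 kcal/mol or less is too close to call; above that, the lower reaction energy is the more negative or less positive one; both reaction energies are defined alike: the difference between the separate, relaxed molecules of the two sides, with the left-hand side subtracted.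

For the reaction energy at B3LYP/def2-SVP the calculation returns -45.8 kcal/mol for the ethyl member and -56.6 kcal/mol for the trifluoroacetyl member, so that the trifluoroacetyl member lies 10.8 kcal/mol lower.

Taken at B3LYP-D3(BJ)/def2-SVP, the reaction energy is -53.5 kcal/mol in the ethyl member's case and -64.5 kcal/mol in the trifluoroacetyl member's; the trifluoroacetyl member's reaction energy is the lower of the two, by 11.0 kcal/mol.

The difference, the trifluoroacetyl member's reaction energy less the ethyl member's, is what a formal exchange would cost or give: the trifluoroacetyl member's reaction forwards together with the ethyl member's backwards.

On going from B3LYP/def2-SVP to B3LYP-D3(BJ)/def2-SVP the reaction energy of the ethyl member shifts by -7.7 kcal/mol, the one of the trifluoroacetyl member by -7.9 kcal/mol; the difference between the two changes by 0.2 kcal/mol, from -10.8 kcal/mol to -11.0 kcal/mol.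

For this class the count runs over 570 pairs, which draw on 377 reactions: a reaction energy shifts by 8.0 kcal/mol in the median, a difference by 0.4 kcal/mol (sizes only); eight in ten differences change by 0.9 kcal/mol at most; a lower member can be named at B3LYP/def2-SVP in 460 pairs: at B3LYP-D3(BJ)/def2-SVP the same member is lower in 424, the other in none, and the call is too close in 36; that count includes this pair.

If a further pair from the class is to be judged, take the difference as it stands at B3LYP/def2-SVP and use that value at B3LYP-D3(BJ)/def2-SVP: eight pairs out of ten stay within 0.9 kcal/mol; in 424 of the 460 ranked pairs the lower member stays the same; the 0.4 kcal/mol of a difference compares with 8.0 kcal/mol for a reaction energy on its own: at least double; the 0.9 kcal/mol reflects how the differences scatter, not how accurate either level is.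

This pair's own difference changes by 0.2 kcal/mol between the two settings, within the rule's 0.9 kcal/mol; the trifluoroacetyl member stays the lower member, at B3LYP/def2-SVP and at B3LYP-D3(BJ)/def2-SVP.

How often such an estimate holds was counted on some computed cases of the class; for further cases it may hold less often.

With the geometries unchanged, a better level, ωB97M-V/def2-TZVP, gives reaction energies of -53.4 kcal/mol for the ethyl member and -61.5 kcal/mol for the trifluoroacetyl member.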